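What could the forecaster see, and what not? It saw two drawn reactants, `C[CH2:8][CH:4]=O` and `[H]/N=[CH:6]/[NH2:9]`, and two drawn products, `[H]/N=[CH:6]/[CH2:8]C` and `O=[CH:4][NH2:9]`. It was told which bonds change, and which method and medium apply. It saw no energy, no length and no bond order.

What can anyone read off the drawings? C8-C6 forms and C4-N9 forms. C8-C4 breaks and N9-C6 breaks. The four reacting atoms C4, C8, C6 and N9 make up a ring of four at the transition state. C4 bears its double bond to oxygen on both sides of the arrow, and C6 bears its double bond to nitrogen on both sides. The aldehyde carbon exchanges its ethyl group for an amino group, and the amidine carbon makes the opposite exchange.

How did the forecast get from there to numbers? The forecaster reasoned that an exchange of two single bonds in a ring of four would be costly. It reasoned that C8 is a saturated carbon with no means of supporting a partly bonded arrangement between two carbons, and that overlap there would be poor. The forecaster thought that N9 could do better with its lone pair, which could begin to donate into C4. It therefore expected the nitrogen transfer to be more advanced than the carbon transfer, so that C4-N9 should come out shorter than C8-C6 at the transition state. The forecaster judged that the products should be the more stable side, and it expected this to pull the transition state toward the reactants. It expected the ring and the poor overlap at C8 to keep the barrier up all the same. Its final guess for the look of the transition state was that it would be central.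

What has to be known first? The geometry at the saddle point. The calculation gives lengths of 2.09 Å for C8-C6 and 1.52 Å for C4-N9 and 2.36 Å for C8-C4 and 1.50 Å for N9-C6 at the transition state.

Lengths alone say nothing on how much bonding is there, and for that a definition is needed: charges are IAO charges and bond orders are Wiberg bond orders in the IAO basis, at B3LYP-D3(BJ)/def2-SVP on the data set's geometries. For the two forming bonds, the bond order of C8-C6 at the transition state, 0.43, is smaller than that of C4-N9, 0.82. For the two breaking bonds, the bond order of C8-C4 at the transition state, 0.23, is smaller than that of N9-C6, 0.85. How far has each bond come between its reactant and product values? On the forming pair: C8-C6 has made 42% of its change in bond order at the transition state, and C4-N9 has made 67% of its change in bond order. On the breaking pair: C8-C4 has made 77% of its change in bond order, and N9-C6 has made 29% of its change in bond order. Over the whole ring, the four forming and breaking bonds have made 54% of their change in bond order on average. Where does the charge sit on the ring? The calculation gives a charge of -0.42 e on C8 and a charge of 0.29 e on C4, and beside them a charge of -0.25 e on N9 and a charge of 0.11 e on C6.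

Now the energies, and before them the convention: unless something else is named, an energy here is an electronic energy at B3LYP-D3/TZVP in the gas phase, and a barrier is counted from the separate reactants, each as the data set optimised it on its own. The RGD1 data set reports no path followed from this saddle point at a DFT level; it assigned the saddle point to this reaction with a trained classifier; the energies, at B3LYP-D3/TZVP, are the set's own, and the bond orders and charges are ours, at B3LYP-D3(BJ)/def2-SVP on the set's geometries. How high is the saddle point? The calculation gives a barrier in electronic energy at B3LYP-D3/TZVP in the gas phase (above the separate reactants, each as the data set optimised it on its own) that comes to 74.2 kcal/mol. Which side of the arrow is the more stable? The calculation gives a reaction energy in electronic energy at B3LYP-D3/TZVP in the gas phase (between the molecules of the two sides, each as the data set optimised it on its own) that comes to -7.8 kcal/mol. And the way back? There the calculation gives a reverse barrier in electronic energy at B3LYP-D3/TZVP in the gas phase (above the separate products, each as the data set optimised it on its own) that comes to 82.0 kcal/mol.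

What became of the forecast, item by item? On the carbon-carbon distance: the blind forecast of 2.10 Å for C8-C6 at the transition state was 0.01 Å too long, which counts as a hit. On the carbon-nitrogen distance: the forecast of 1.85 Å for C4-N9 was 0.33 Å too long. On the look of the saddle point: the blind forecast that the transition state would be central holds: this is a central transition state. On the height: the blind forecast of 58.0 kcal/mol for the barrier in electronic energy at B3LYP-D3/TZVP in the gas phase (above the separate reactants, each as the data set optimised it on its own) was 16.2 kcal/mol too low.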